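Start with the bonds to be made and broken, read by their atom labels from this drawing: `FC(F)(F)[C:8]#[N+:9][O-:7].CO[C@H](C)[CH:3]=[O:6]>>CO[C@H](C)[C@H:3]1[O:7][N:9]=[C:8](C(F)(F)F)[O:6]1`. As drawn, from left to right, this step is a 1,3-dipolar cycloaddition of a nitrile oxide to a carbonyl group. What are the two molecules? On the left stands the nitrile oxide `FC(F)(F)[C:8]#[N+:9][O-:7]`: C8 carries a trifluoromethyl group and a triple bond to N9, N9 bears a formal plus charge, and O7, bonded to N9, bears a formal minus charge. The other molecule is the aldehyde `CO[C@H](C)[CH:3]=[O:6]`: C3 carries one hydrogen and a double bond to O6, and its remaining neighbour is a stereocentre with a methoxy group, a methyl group and a hydrogen. Which bonds form? Two: C8-O6 and O7-C3. O6-C3 drops to a single bond. And C8-N9? It is a triple bond on the left and a double bond on the right. The product shows no formal charges. In it, C3, O7, N9, C8 and O6 make a five-membered ring, and C3 is a new stereocentre, drawn as one configuration. The structures are the gas-phase ones throughout, and a solvent model is laid on them in single-point calculations; the barriers told here are electronic energies, all at B3LYP-D3(BJ)/def2-SVP; a barrier is counted from the separated molecules. This step's barrier stands at 11.6 kcal/mol in the gas phase and at 13.1 kcal/mol in a conductor-like polarizable continuum model of toluene, a shift of +1.5 kcal/mol with the change of medium. Across the 72 steps counted in this class, the median of the shifts is +1.5 kcal/mol, and +1.2 kcal/mol to +1.9 kcal/mol is the span of eight in ten; this step belongs to those counted and lies within that span. As for a further step of this class, to get the barrier in the conductor-like model of toluene, add 1.5 kcal/mol to the one in the gas phase; the margin that goes with the estimate is 0.4 kcal/mol (so far does the span reach from its median); that margin is on the change of medium alone. For the step at hand, 11.6 kcal/mol plus 1.5 kcal/mol gives 13.1 kcal/mol, the very value computed in the conductor-like model of toluene, to the tenth; the barrier in the gas phase, left as it is, lies 1.5 kcal/mol from the value computed in the conductor-like model of toluene.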